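`c1cc([C@H:8]2[CH:6]=[CH:5][CH2:2][N:7]=[N:9]2)co1>>c1cc(/[CH:8]=[CH:6]/[CH:5]=[CH2:2])co1.[N:9]#[N:7]`

`C[Si](C)(C)C[C@H:8]1[CH:6]=[CH:5][CH2:2][N:7]=[N:9]1>>C[Si](C)(C)C/[CH:8]=[CH:6]/[CH:5]=[CH2:2].[N:7]#[N:9]`

Each of the two reactions drawn here, read from left to right, is a retro-Diels-Alder loss of dinitrogen from a 3,6-dihydropyridazine to a diene.

The single change between the two structures is the group on C8. The 3-furyl member carries a furan ring there, joined through a ring carbon that has no bond to the ring oxygen. The (trimethylsilyl)methyl member carries a methylene there, and that methylene bears a silicon atom with three methyl groups. The rest of the two reactants is the same: a six-membered ring running C8, C6, C5, C2, N7, N9, with double bonds at C6-C5 and N7-N9, a methylene at C2, and one hydrogen on C8 beside the group. In both reactions C8-N9 and C2-N7 break, the two ring bonds that tie the carbon chain to the nitrogens. C8-C6 rises to a double bond, C5-C2 rises to a double bond, and C6-C5 drops to a single bond, while N7-N9 rises to a triple bond. The changed group stands directly on C8, an atom of a breaking bond. The products are dinitrogen, from N7 and N9, and an open-chain diene running from C8 to C2, drawn E at C8-C6, with the group on C8 and a terminal methylene at C2.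

The numbers compared are electronic energies in the gas phase; either member's barrier starts from the reactant at its lowest located minimum; at 1.0 kcal/mol or less a gap counts as too close to call; both levels use one set of geometries, optimised at B3LYP-D3(BJ)/def2-SVP.

The barriers at M06-2X/def2-TZVP are 8.2 kcal/mol for the 3-furyl member and 9.3 kcal/mol for the (trimethylsilyl)methyl member: the two lie 1.1 kcal/mol apart, and the 3-furyl member has the lower barrier.

For the 3-furyl member the barrier at ωB97M-V/def2-TZVP is 9.3 kcal/mol, for the (trimethylsilyl)methyl member it is 10.5 kcal/mol: the two lie 1.2 kcal/mol apart, and the 3-furyl member has the lower barrier.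

With the change of level the 3-furyl member's barrier moves by +1.1 kcal/mol and the (trimethylsilyl)methyl member's by +1.2 kcal/mol; the (trimethylsilyl)methyl member's barrier less the 3-furyl member's makes a gap of +1.1 kcal/mol before the change and of +1.2 kcal/mol after, a move of 0.1 kcal/mol.

With 315 pairs of 253 reactions of this class counted, the sizes of the moves have these medians: 1.1 kcal/mol for a barrier, 0.2 kcal/mol for a gap; for eight of ten gaps the move is 0.3 kcal/mol or less; 146 of the pairs have a gap that is called at M06-2X/def2-TZVP: at ωB97M-V/def2-TZVP the order is kept in 133 of these, turned round in none and too close to call in 13; the count takes in this pair too.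

When a further pair of the class is taken up, the gap at M06-2X/def2-TZVP stands for the gap at ωB97M-V/def2-TZVP, give or take 0.3 kcal/mol in eight cases of ten; a barrier by itself moves by 1.1 kcal/mol in the median, at least twice as far as a gap (0.2 kcal/mol); none of these numbers says how accurate either level is.

This pair's own move of the gap, 0.1 kcal/mol, lies within the 0.3 kcal/mol that covers eight cases of ten; the order of the two holds, with the 3-furyl member the lower at M06-2X/def2-TZVP as at ωB97M-V/def2-TZVP.

How often such an estimate holds was counted on some computed cases of the class; for further cases it may hold less often.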